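`N#Cc1ccc(C[N+:8]([B-:7](F)(F)[CH2:3][CH:4]=[CH2:2])=[CH2:5])cc1>>N#Cc1ccc(C[N:8]([B:7](F)F)[CH2:5][CH2:2][CH:4]=[CH2:3])cc1`

`CCC(=O)C[N+:8]([B-:7](F)(F)[CH2:3][CH:4]=[CH2:2])=[CH2:5]>>CCC(=O)C[N:8]([B:7](F)F)[CH2:5][CH2:2][CH:4]=[CH2:3]`

The two reactions drawn here belong to one class: read from left to right, each is a transfer of the allyl group from boron to the imine carbon within the adduct of an allylborane with an imine, over a ring of six, giving an aminoborane.

Both reactions start from the same core. Each starting molecule carries a boron on the nitrogen of an imine: N8 has a formal plus charge and a double bond to the methylene carbon C5, while B7 has a formal minus charge, two fluorines and an allyl group. That allyl group is bound to boron through C3, and its double bond lies between C4 and C2. The 4-cyanophenyl member and the propanoyl member are drawn with the same bond changes: C2-C5 forms and C3-B7 breaks. C2-C4 drops to a single bond, C4-C3 rises to a double bond, and N8-C5 drops to a single bond.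

The one group that is changed hangs on the third substituent of N8, a methylene carbon in both molecules. In the 4-cyanophenyl member, this methylene bears a benzene ring with a cyano group at the ring position across from it. In the propanoyl member, it bears a ketone carbonyl with an ethyl group on it. The changed group therefore sits further off, one carbon away from N8. Each product has no formal charges: N8 is bonded to B7, which keeps its two fluorines, to the methylene with its group, and to C5. From C5 the chain runs through C2 to C4, and it ends in a double bond between C4 and C3.

The barriers are given in electronic energy, in the gas phase; for either member a barrier is the height above the reactant at its lowest located minimum; gaps of 1.0 kcal/mol or less are left uncalled; both levels use one set of geometries, optimised at B3LYP-D3(BJ)/def2-SVP. The members are compared by their boat transition states, and the chair ones are left out.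

At B3LYP/def2-SVP one finds a barrier of 15.6 kcal/mol for the 4-cyanophenyl member and of 13.7 kcal/mol for the propanoyl member, a gap of 1.9 kcal/mol with the propanoyl member as the lower.

For the 4-cyanophenyl member the barrier at B3LYP-D3(BJ)/def2-SVP is 10.9 kcal/mol, for the propanoyl member it is 11.6 kcal/mol, a gap of 0.7 kcal/mol: too close to call.

Set against B3LYP/def2-SVP, B3LYP-D3(BJ)/def2-SVP moves the 4-cyanophenyl member's barrier by -4.7 kcal/mol and the propanoyl member's by -2.1 kcal/mol; taken as the propanoyl member's barrier less the 4-cyanophenyl member's, the gap is -1.9 kcal/mol at B3LYP/def2-SVP and +0.7 kcal/mol at B3LYP-D3(BJ)/def2-SVP, a move of 2.6 kcal/mol.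

Among 101 counted pairs that 97 reactions of the class form, barriers move by 1.5 kcal/mol in the median, gaps by 0.3 kcal/mol, each taken without its sign; in eight of ten pairs the gap moves by 1.1 kcal/mol at most; among the 73 pairs with a called gap at B3LYP/def2-SVP the order is the same at B3LYP-D3(BJ)/def2-SVP for 64, the other way round for none and too close to call for 9; this pair is among those counted.

With a further pair of the class in view, what the gap is at B3LYP/def2-SVP serves as the estimate at B3LYP-D3(BJ)/def2-SVP, and eight of ten stay within 1.1 kcal/mol of that; the barriers themselves move at least twice as far: 1.5 kcal/mol in the median against 0.3 kcal/mol; these numbers are on the change of level alone, not on how true either level is.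

This pair's gap moves by 2.6 kcal/mol, beyond the allowance of 1.1 kcal/mol; the order of the two is called at B3LYP/def2-SVP and too close to call at B3LYP-D3(BJ)/def2-SVP.

How often such an estimate holds was counted on some computed cases of the class; for further cases it may hold less often.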